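`[H]/N=[C:5]1\N(O)[CH:2]1/[CH:4]=[N:8]/C`

What does the drawing commit us to, before anyone trusts a computed number? C5 carries an exocyclic imine and sits in a three-membered ring with C2 and a nitrogen that bears a hydroxyl group. C2 carries the side chain, in which C4 is double bonded to N8, and N8 bears a methyl group. The reaction as drawn is `[H]/N=[C:5]1\N(O)[CH:2]1/[CH:4]=[N:8]/C>>[H]/N=[c:5]1\n(O)[cH:2][cH:4][n:8]1C`. N8-C5 forms and C5-C2 breaks, so the three-membered ring gives way to a five-membered ring of C5, the hydroxylated nitrogen, C2, C4 and N8.

How would one expect that to happen? The forecaster reasoned that losing C5-C2 would unfold the ring into a chain running from C5 through the hydroxylated nitrogen, C2 and C4 to N8. The imine groups at the two ends of that chain should stabilize it, and the forecaster concluded that the cleavage of C5-C2 would lead. The forecaster argued that N8 could reach C5 only once the chain had opened. The forecaster pictured one transition state on a path of two stages: opening, then closure. The forecaster judged that the saddle point would be central, neither very early nor late. The imine conjugation and the closing ring should lower the cost of opening this carbon-carbon bond, the parent case being a costly one.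

Now to the calculation. What follows is electronic energy at B3LYP-D3(BJ)/def2-SVP in the gas phase wherever nothing else is named, with each barrier counted from the minimum at the reactant end of the path. The bond orders are of Wiberg's kind, in the IAO basis and the charges are IAO charges.

Where do N8 and C5 stand, and how firm is C5-C2? 1% into the stretch of the path in which the bonds change, the electronic energy at B3LYP-D3(BJ)/def2-SVP in the gas phase stands at 23.2 kcal/mol above the minimum at the reactant end of the path; N8-C5 is 2.19 Å long (bond order 0.11), C5-C2 is 1.47 Å long (0.94).

Where does the transition state lie? The transition state lies at 43% of the stretch of the path in which the bonds change. The blind forecast that the transition state would be central holds: judged by how far the bond changes have come, the transition state is central.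

How high is that saddle point? The calculation gives a barrier of 43.5 kcal/mol in electronic energy above the minimum at the reactant end of the path at B3LYP-D3(BJ)/def2-SVP in the gas phase. Beside it stands a barrier of 43.2 kcal/mol in electronic energy above the minimum at the reactant end of the path at ωB97M-V/def2-TZVP//B3LYP-D3(BJ)/def2-SVP in the gas phase. For the height, the blind forecast of 28.0 kcal/mol for the barrier in electronic energy above the minimum at the reactant end of the path at B3LYP-D3(BJ)/def2-SVP in the gas phase lies 15.5 kcal/mol under the calculated value.

Do N8-C5 and C5-C2 change together or one after the other? N8-C5 is half changed at 44% of the stretch of the path in which the bonds change, and C5-C2 is half changed at 49% of that stretch. The blind forecast that the path would run in two stages does not hold: along the path the bonds change in one stage. On the sequence, the forecast that C5-C2 would change before N8-C5 along the path stays open: the calculation does not settle it.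

What remains of C5-C2, and what has N8-C5 become? 100% into the stretch of the path in which the bonds change, the electronic energy at B3LYP-D3(BJ)/def2-SVP in the gas phase stands at 19.0 kcal/mol below the minimum at the reactant end of the path; N8-C5 is 1.45 Å long (bond order 0.98), C5-C2 is 2.17 Å long (0.01).

The point at 100% of that stretch is not the path's end: its energy stands 35.4 kcal/mol above the minimum at the product end of the path. The calculation finds a -54.4 kcal/mol reaction energy in electronic energy between the minima at the two ends of the path at B3LYP-D3(BJ)/def2-SVP in the gas phase.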